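Let us begin with what the drawing gives us: `c1ccccc1CCC[N:6]([C@H]1CCCC[C@H]1NC(c1ccc(F)cc1)=O)CCC[CH2:7][Br:5]>>c1(ccc(F)cc1)C(=O)N[C@@H]1CCCC[C@@H]1[N+:6]1(CCC[CH2:7]1)CCCc1ccccc1.[Br-:5]`. On the left, N6 carries three carbon groups: a cyclohexane ring carbon, a phenylpropyl chain and a four-carbon chain. That chain terminates in C7, a methylene end that bears Br5. The neighbouring ring carbon of the cyclohexane bears the nitrogen of a fluorobenzoyl amide group. The change drawn is a displacement of bromide by an amine of the same chain, which closes a ring. We need N6-C7 to form and C7-Br5 to break. On the right we draw a five-membered ammonium ring with a positively charged nitrogen, and a bromide ion.

What should we expect from these structures? The forecaster reasoned that a neutral molecule gives an ion pair here, and it judged charge separation to be the main cost. It expected a late transition state, with C7-Br5 stretched beyond its normal length. N6-C7 was expected to be longer than a finished bond. The forecaster thought the amide hydrogen could point towards the departing bromine, and it reasoned that this contact should moderate the barrier.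

Let us write two reference lengths on the board: C7-Br5 measuring 1.95 Å at the start of the path, and N6-C7 measuring 1.53 Å at the product end. Now the picture at the saddle point. The optimised structure shows lengths of 2.12 Å for N6-C7 and 2.46 Å for C7-Br5 at the saddle point. Turning to the forming bond, the guess of 2.08 Å for N6-C7 proved 0.04 Å too short. The guess of 2.58 Å for C7-Br5 turned out 0.12 Å too long. Bond orders are Wiberg values, computed with GFN2-xTB. That same structure has an N6-C7 bond order of 0.29 in the transition state beside a C7-Br5 bond order of 0.58. By these lengths and bond orders, the transition state lies earlier than the forecaster expected.

How high is this step? Geometries and energies were produced by OrbMol v2, a neural network potential. The zero is the starting minimum, in gas-phase free energy (298 K, 1 atm, low modes after Grimme), where nothing else is named. We write down a 23.4 kcal/mol barrier for this closure. The blind guess of 21.0 kcal/mol for the barrier came out 2.4 kcal/mol too low. Where does the step finish? We note a reaction energy of -7.6 kcal/mol, from the first minimum to the last, the products staying together as an ion pair for this step. The barrier rests on a single starting conformer. The potential imitates ωB97M-V with def2-TZVPD.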